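`COC/[N:2]=[C:5](\C)[O:4][C:3](C)=O>>COC[N:2]([C:5](C)=[O:4])[C:3](C)=O`

`C[C:3](=O)[O:4]/[C:5](C)=[N:2]/c1ccco1>>C[C:3](=O)[N:2](c1ccco1)[C:5](C)=[O:4]`

Taken from left to right as drawn, the one reaction is a Mumm rearrangement and so is the other.

The single change between the two reactions is the group on N2: the methoxymethyl member carries a methoxymethyl group there, the 2-furyl member a 2-furyl group. On the left-hand side of each reaction stands a molecule in which N2 is doubly bonded to C5. C5 also bears a methyl group and O4, and O4 is joined to C3, the carbonyl carbon of an acetyl group. On the right-hand side stands an isomer in which N2 bears two acetyl groups, one built on C3 and the other on C5, besides the varied group. In both members N2-C3 is a new bond, O4-C3 is lost, C5-O4 rises to a double bond and C5-N2 drops to a single bond. The varied group sits directly on N2 on both sides, an atom whose bonds change. N2 links it to C5 on both sides and to C3 on the right-hand side alone. In the methoxymethyl member a methylene carbon makes the attachment to N2, and the ether oxygen and its methyl group lie further off. In the 2-furyl member the attachment to N2 is through the ring carbon next to the ring oxygen. That ring has five atoms, four carbons and one oxygen.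

A reaction energy is, for both members, the difference between the reactant and the product, each at its lowest located minimum, left-hand side subtracted from right-hand side; neither the kind of energy nor the medium changes: each number is an electronic reaction energy in the gas phase; reaction energies are ranked with their signs, the more negative being the lower, and not ranked at 1.0 kcal/mol or less apart; structures are not part of the comparison: reactants and products are those optimised at B3LYP-D3(BJ)/def2-SVP for both levels. At M06-2X/def2-TZVP the reaction energy of the methoxymethyl member is -17.4 kcal/mol and that of the 2-furyl member -10.9 kcal/mol; the two differ by 6.5 kcal/mol, with the methoxymethyl member the lower. The methoxymethyl member has a reaction energy of -17.6 kcal/mol at ωB97M-V/def2-TZVP, the 2-furyl member one of -12.8 kcal/mol, so that the methoxymethyl member lies 4.8 kcal/mol lower. On paper, the 2-furyl member's reaction forwards and the methoxymethyl member's backwards add up to an exchange, whose energy is the 2-furyl member's reaction energy less the methoxymethyl member's. Putting ωB97M-V/def2-TZVP in place of M06-2X/def2-TZVP shifts the methoxymethyl member's reaction energy by -0.2 kcal/mol and the 2-furyl member's by -1.9 kcal/mol; the difference between the two changes by 1.7 kcal/mol, from +6.5 kcal/mol to +4.8 kcal/mol. In this class, where 136 pairs of 109 reactions are counted, the median sizes are 0.3 kcal/mol for the shift of a reaction energy and 0.2 kcal/mol for the change of a difference; in eight pairs out of ten the change stays at 1.0 kcal/mol or less; for the 103 pairs that can be ranked at M06-2X/def2-TZVP, the ranking at ωB97M-V/def2-TZVP is the same in 102, reversed in none and too close to call in 1; that count includes this pair. If a further pair from the class is to be judged, take the difference as it stands at M06-2X/def2-TZVP and use that value at ωB97M-V/def2-TZVP: eight pairs out of ten stay within 1.0 kcal/mol; of the 103 ranked pairs the ranking survives in 102; the 0.2 kcal/mol of a difference compares with 0.3 kcal/mol for a reaction energy on its own: larger, though not double; what is measured is the change of level, not the error of either level. This pair: a change of 1.7 kcal/mol in the difference, outside the 1.0 kcal/mol that covers eight pairs in ten; the ranking is the same both times: the methoxymethyl member lies lower at M06-2X/def2-TZVP and at ωB97M-V/def2-TZVP.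

How often such an estimate holds was counted on some computed cases of the class; for further cases it may hold less often.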